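The forecaster thought of a group transfer around a ring of six reacting atoms as soon as it saw the structures. I follow that thought before I look at any number.

I start with what is drawn. The reactant is `O[CH:4]([OH:7])[CH2:5]C[CH:2]=[O:9]`. C4 carries two hydroxyl groups and is joined to the methylene carbon C5. One further methylene separates C5 from the aldehyde carbon C2. The products are `O[CH:4]=[O:7]` and `C1[CH:2]([OH:9])[CH2:5]1`. So I can write down the changes. O7-H7 breaks. O9-H7 forms. C4-C5 breaks. C5-C2 forms, and that closes a ring of three carbons. C4-O7 rises to a double bond. C2-O9 drops to a single bond.

Now the forecast. The forecaster reasoned that the hydrogen shift from O7 to O9 would be easy in itself. It reasoned that the growing double bond at C4 should help the departure of that carbon. The hard part was expected to be the carbon transfer. The forecaster argued that C5 would have to swing round to reach C2 across a single methylene. It thought that this would distort the six-atom array. The forecaster held that C5 would find no stabilization for the charge or radical character building on it while C4-C5 is long. It judged that cleaving a carbon-carbon single bond against a carbonyl carbon should cost more than the alkene version of the process. The forecaster concluded that the barrier would be very high.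

On geometry the forecaster pictured C4-C5 as clearly stretched at the saddle point. It expected the hydrogen to sit about midway between its two oxygens. The forecaster reasoned that advanced cleavage and unfinished ring closure should balance out to a central transition state.

I commit to that picture and turn to the calculation. The geometry comes before anything else. The saddle point has a single imaginary frequency of 518i cm-1, and it shows lengths of 2.16 Å for C5-C2 and 1.03 Å for O9-H7 and 2.22 Å for C4-C5 and 1.55 Å for O7-H7 at the transition state. For reference, the starting structure has C4-C5 measuring 1.54 Å at the reactant end of the path and O7-H7 measuring 0.97 Å. What moves in that mode? The calculation gives two main contributions: of the stretching of the four forming and breaking bonds in the imaginary mode, C4-C5 makes up 51%, and of the stretching of the four forming and breaking bonds in the imaginary mode, O7-H7 makes up 31%.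

Next I ask how far each bond has gone. One convention is needed here: charges are IAO charges and bond orders are Wiberg bond orders in the IAO basis, at B3LYP-D3(BJ)/def2-SVP. For the hydrogen, O7-H7 has covered 82% of the way to its product bond order at the transition state, and O9-H7 has covered 81% of the way to its product bond order. For the carbon skeleton, C4-C5 has covered 64% of the way to its product bond order, while C5-C2 has covered 39% of the way to its product bond order. Over the set, on average the four forming and breaking bonds stand at 66% of their change in bond order. As for the course of events, the path has a single stage, and along the path C4-C5 changes before C5-C2.

What happens on C5 meanwhile? The calculation gives -0.27 e on C5 at the reactant end of the path and -0.44 e on C5 at the transition state.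

Now the energy. Again a convention: the level is ωB97M-V/def2-TZVP//B3LYP-D3(BJ)/def2-SVP in the gas phase and the energies are given in electronic energy, unless something else is named; a barrier is counted from the minimum at the reactant end of the path. The calculation gives a 69.0 kcal/mol barrier in electronic energy above the minimum at the reactant end of the path at ωB97M-V/def2-TZVP//B3LYP-D3(BJ)/def2-SVP in the gas phase. The two ends of the path are separated by a reaction energy of 8.9 kcal/mol in electronic energy between the minima at the two ends of the path at ωB97M-V/def2-TZVP//B3LYP-D3(BJ)/def2-SVP in the gas phase.

I go through the guesses one at a time. On the height: the blind forecast of 60.0 kcal/mol for the barrier in electronic energy above the minimum at the reactant end of the path at ωB97M-V/def2-TZVP//B3LYP-D3(BJ)/def2-SVP in the gas phase came out 9.0 kcal/mol too low. On the breaking carbon-carbon bond: the blind forecast of 2.10 Å for C4-C5 at the transition state came out 0.12 Å too short, which counts as a hit. On the hydrogen: the forecast of 1.20 Å for O7-H7 came out 0.35 Å too short. On the place of the saddle point: the blind forecast that the transition state would be central does not hold: the saddle point is late.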